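`[H]/[C-:4]=[NH+:3]/[CH:1]1N[C:6](=C)[O:7]1>>[H]/[N:3]=[CH:4]/[C:6](=C)N[CH:1]=[O:7]` Of the bonds that form or break in this rearrangement, which has come furthest at the transition state: the ring bond between the oxygen and the carbon that bears the exocyclic methylene group, or another?

As drawn, the reactant `[H]/[C-:4]=[NH+:3]/[CH:1]1N[C:6](=C)[O:7]1` is a four-membered ring of two carbons, a nitrogen and an oxygen, with a formally charged carbon-nitrogen side chain on one ring carbon. The product `[H]/[N:3]=[CH:4]/[C:6](=C)N[CH:1]=[O:7]` is an open chain with an imine group and a formamide group. C6-C4 forms, while C6-O7 and C1-N3 break.

Bond by bond, the Wiberg order (IAO basis, at B3LYP-D3(BJ)/def2-SVP) at the reactant end of the path, then at the transition state, then at the product end: C6-C4 0.00, 0.41, 1.06; C6-O7 0.99, 0.56, 0.01; C1-N3 0.94, 0.71, 0.00; C1-O7 0.93, 1.15, 1.76.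

C6-O7 joins the ring oxygen to the methylene-bearing ring carbon, and C1-N3 ties the side chain to the other ring carbon; at the transition state C6-O7, which breaks, has gone through 43% of its change in bond order, the most among the bonds that form or break, and C1-N3, which breaks, through 24%, the least. The synchronicity at the transition state is 0.84: it is counted only over the bonds that form or break (C6-C4, C6-O7 and C1-N3), not over those that only change their order, and 1 would mean that all of them have gone through the same share of their change in bond order.

Again reactant end, transition state, product end of the path: the labelled atoms' IAO charges, at B3LYP-D3(BJ)/def2-SVP, in e: C4 -0.29, -0.12, 0.05; C6 0.31, 0.29, 0.09; O7 -0.38, -0.47, -0.45; C1 0.30, 0.29, 0.31; N3 -0.18, -0.23, -0.44.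

C4 is the terminal carbon of the side chain, drawn with a formal negative charge and doubly bonded to N3. In the computed charges, on the way to the transition state C4 has become more positive by 0.17 e: the largest such shift among the labelled atoms. In the reactant drawing C4 lies outside the ring, apart from C6-O7 and one atom away from C1-N3 through N3. Most of the shift in charge on the labelled atoms comes after the transition state.

For the opening of the ring and the transfer of the side-chain carbon to C6, the calculation gives a 51.3 kcal/mol barrier in electronic energy above the minimum at the reactant end of the path at ωB97M-V/def2-TZVP//B3LYP-D3(BJ)/def2-SVP in the gas phase.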